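I start at the reactant end, with two separate molecules and every bond as drawn. The step is `CC(C)[C:8]#[N+:3][O-:9].CC[C:7]#[C:4]C>>CC[c:7]1[o:9][n:3][c:8](C(C)C)[c:4]1C`. The step drawn here, read from left to right, is a 1,3-dipolar cycloaddition of a nitrile oxide to an alkyne.

I read the left molecule. C8 carries the isopropyl group and a triple bond to N3. N3 carries the positive charge. O9 sits on N3 and carries the negative charge. That gives a three-atom unit: C8, N3, O9.

Now the right molecule. C7 and C4 are joined by a triple bond. C7 carries the ethyl group. C4 carries the methyl group. These two carbons carry different groups, and two ways of joining the partners can be drawn. I take the one on the page and stick to it: C8 goes to C4, and O9 goes to C7.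

Now the product side. The ring there has five atoms: O9, N3, C8, C4 and C7. I count the new bonds. Two form: C8-C4 and O9-C7. Each end of the three-atom unit gets one. O9 stays linked to N3, N3 stays linked to C8, and C4 stays linked to C7. The isopropyl, ethyl and methyl groups come through as drawn. That is my map of the atoms, and I commit to it.

I need terms for the numbers. Here the level is B3LYP-D3(BJ)/def2-SVP in the gas phase, energies are told in electronic energy and a barrier is measured from the complex of the two partners, save where something else is named. By bond order is meant the Wiberg bond order in the IAO basis, by charge the IAO charge.

I walk the path now, and I watch the pairs C8 and C4, O9 and C7. Once 2% of the stretch of the path in which the bonds change lies behind, the electronic energy at B3LYP-D3(BJ)/def2-SVP in the gas phase has come to 14.4 kcal/mol above the complex of the two partners; C8-C4 measures 2.54 Å (bond order 0.07), O9-C7 measures 2.53 Å (0.06).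

Where does the transition state lie? The transition state is reached at 24% of the stretch of the path in which the bonds change.

How high is it? The climb comes to a barrier of 19.0 kcal/mol in electronic energy above the complex of the two partners at B3LYP-D3(BJ)/def2-SVP in the gas phase. Beside it I set a barrier of 21.8 kcal/mol in electronic energy above the complex of the two partners at ωB97M-V/def2-TZVP//B3LYP-D3(BJ)/def2-SVP in the gas phase.

How far have the two forming bonds come at that point? At the transition state the two forming bonds stand, on average, at 19% of their change in bond order; under 40% counts as early and over 60% as late, so it is early; the per cent of the stretch measures something else, the place on the way.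

I note the shape of the whole path. The path runs in one stage.

I go on past the transition state and look again at C8-C4 and O9-C7. Once 51% of the stretch of the path in which the bonds change lies behind, the electronic energy at B3LYP-D3(BJ)/def2-SVP in the gas phase has come to 6.4 kcal/mol above the complex of the two partners; C8-C4 measures 1.90 Å (bond order 0.68), O9-C7 measures 2.08 Å (0.50).

The path goes on beyond the point at 51% of that stretch: the energy there is still 79.6 kcal/mol above the minimum at the product end of the path. For the whole step I write down a reaction energy that comes to -73.2 kcal/mol in electronic energy between the minima at the two ends of the path at B3LYP-D3(BJ)/def2-SVP in the gas phase.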